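`c1cc[c:7]2[c:1](c1)[C@H:6](c1ncco1)[CH2:2]2>>c1cc[c:7](=[CH2:2])/[c:1](=[CH:6]/c2ncco2)c1`

`c1cc[c:7]2[c:1](c1)[C@@H:6](c1ccncc1)[CH2:2]2>>c1cc[c:7](=[CH2:2])/[c:1](=[CH:6]/c2ccncc2)c1`

The two reactions shown share their class: either one, taken from left to right as drawn, is an electrocyclic ring opening of a cyclobutene.

Same in both reactions: the left-hand side is a six-membered carbon ring fused along C1-C7 to a four-membered ring, whose other two atoms are C6 and C2. C2 is a methylene carbon; C6 carries one hydrogen and one ring substituent. On the right-hand side the four-membered ring is gone, and the six-membered ring carries two exocyclic double bonds.

Bonds, told once for both members: C2-C6 breaks, and the right-hand side has no bond between those atoms. C2-C7 rises to a double bond, which makes C2 a methylene end. C1-C6 also rises to a double bond. C1-C7, shared by both rings on the left, drops to a single bond.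

The one changed group is the substituent on C6. In the oxazol-2-yl member it is a five-membered ring with one oxygen and one nitrogen, attached through the carbon between them. In the 4-pyridyl member it is a six-membered ring with one nitrogen, attached through the carbon opposite that nitrogen. On the left-hand side the group stands directly on C6, one end of the bond that breaks. On the right-hand side it stands on C6 again, now one end of the C1-C6 double bond.

Neither the kind of energy nor the level changes: each number is an electronic reaction energy at B3LYP-D3(BJ)/def2-SVP; either member's reaction energy is a difference between the reactant and the product, each at its lowest located minimum: right-hand side less left-hand side; lower means more negative or less positive, and a lower member is named only where the two differ by more than 1.0 kcal/mol; the same structures, those optimised in the gas phase, are used in both media.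

Taken in the gas phase, the reaction energy is 6.9 kcal/mol in the oxazol-2-yl member's case and 12.0 kcal/mol in the 4-pyridyl member's, so that the oxazol-2-yl member lies 5.1 kcal/mol lower.

The oxazol-2-yl member has a reaction energy of 7.2 kcal/mol in a conductor-like polarizable continuum model of toluene, the 4-pyridyl member one of 11.8 kcal/mol, so that the oxazol-2-yl member lies 4.6 kcal/mol lower.

The difference, the 4-pyridyl member's reaction energy less the oxazol-2-yl member's, is itself a reaction energy: that of a formal exchange, the 4-pyridyl member's reaction run forwards and the oxazol-2-yl member's run backwards.

As the medium changes, the oxazol-2-yl member's reaction energy shifts by +0.3 kcal/mol, the 4-pyridyl member's by -0.2 kcal/mol; the difference was +5.1 kcal/mol and becomes +4.6 kcal/mol: a change of 0.5 kcal/mol.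

The count for this class covers 177 pairs built from 120 reactions: a reaction energy shifts by 0.4 kcal/mol in the median, a difference by 0.2 kcal/mol (sizes only); eight in ten differences change by 0.4 kcal/mol at most; a lower member is named in the gas phase in 114 pairs; in the conductor-like model of toluene that member stays lower in 108, gives way in none, and the call is too close in 6; this pair is part of that count.

For a pair of the class that was not counted, no correction is applied: the difference in the gas phase is taken over in the conductor-like model of toluene, and eight times out of ten that misses by 0.4 kcal/mol or less; in 108 of the 114 ranked pairs the lower member stays the same; one reaction energy alone shifts by 0.4 kcal/mol in the median, at least double the 0.2 kcal/mol of a difference; the 0.4 kcal/mol reflects how the differences scatter, not how accurate the continuum model is.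

For this pair the rule is off by 0.5 kcal/mol, a miss outside the 0.4 kcal/mol that covers eight pairs in ten; in the gas phase as in the conductor-like model of toluene, the lower reaction energy belongs to the oxazol-2-yl member.

How often such an estimate holds was counted on some computed cases of the class; for further cases it may hold less often.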